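What stays the same in both reactions is the aldehyde, `O=CCC(F)F`, the furan ring that it adds across, and the set of bonds that change. For the ethyl member the reaction as drawn is `CC[c:7]1o[cH:6][cH:9][cH:2]1.FC(F)C[CH:5]=[O:4]>>CC[C@:7]12O[C@H:6]([CH:9]=[CH:2]1)[C@@H:5](CC(F)F)[O:4]2`. Two bonds form: C6-C5, from a ring carbon to the aldehyde carbon, and C7-O4, from the other ring carbon beside the ring oxygen to the aldehyde oxygen. In the drawn product, C5-O4 drops to a single bond, C6-C9 and C2-C7 drop to single bonds, and C9-C2 rises to a double bond. In both members the reacting atoms form a ring of six atoms at the transition state, and that transition state is exo.

The one change lies on C7, which carries the ethyl group in `CC[c:7]1[cH:2][cH:9][cH:6]o1` and the bromo group in `Br[c:7]1[cH:2][cH:9][cH:6]o1`. The varied group therefore stands directly on an atom that gains a bond, while C6, the partner carbon across the ring oxygen, carries a hydrogen in both reactions. This leaves several questions open. What does the exchange of groups do to the barrier? Which new bond has come further in each transition state? What charge sits on C7, and where does each reaction end?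

Unless something else is named, barriers are counted from the separated molecules and given in electronic energy, in the gas phase, at ωB97M-V/def2-TZVP//B3LYP-D3(BJ)/def2-SVP. In the calculation, going from the ethyl member to the bromo member raises the barrier in electronic energy above the separated molecules at ωB97M-V/def2-TZVP//B3LYP-D3(BJ)/def2-SVP in the gas phase by 3.1 kcal/mol, from 19.4 kcal/mol to 22.5 kcal/mol.

The transition states come next, and by bond order is meant the Wiberg bond order in the IAO basis, by charge the IAO charge, at B3LYP-D3(BJ)/def2-SVP. The bond that starts at the changed atom is C7-O4, and the one to weigh against it is C6-C5, formed at the carbon that keeps its hydrogen. At the transition state of the ethyl member, C6-C5 is further along than C7-O4, and C6-C5 is further along than C7-O4 at the transition state of the bromo member. As for the place of the saddle point along the path, the transition state is central in both members. Setting the two saddle points side by side, the two members are about the same in the mean share of their change in bond order that the two forming bonds have made, the charge on C6, the charge on C5, the charge on O4 and the synchronicity, all at the transition state.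

The atom that bears the group remains to be examined. On that atom, the charge on C7 at the transition state of the bromo member, 0.21 e, is more negative than that at the transition state of the ethyl member, 0.32 e.

At the end of the step, each product holds C7 bonded to O4 and to the former ring oxygen, with its group still in place. For these two products, the reaction energy in electronic energy between the separate, relaxed molecules of the two sides at ωB97M-V/def2-TZVP//B3LYP-D3(BJ)/def2-SVP in the gas phase for the ethyl member, -4.0 kcal/mol, is lower than that for the bromo member, -2.4 kcal/mol.

A second pair of barriers can be set beside the first: the barrier in electronic energy above the separated molecules at B3LYP-D3(BJ)/def2-SVP in the gas phase for the ethyl member, 18.0 kcal/mol, is lower than that for the bromo member, 21.1 kcal/mol.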